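`CC[C:7]1=[CH:8][CH2:4][N:2]=[N:3][C@H:1]1c1ccccc1`

A: Take the ring as drawn. C1 carries a phenyl group and stands next to N3. N3 is double-bonded to N2, and N2 is joined to the methylene carbon C4. C4 is joined to C8, C8 is double-bonded to C7, and C7 carries an ethyl group and closes the ring back to C1.

B: So the reactant is a six-membered ring with two double bonds. What must change?

A: C4-N2 breaks and C1-N3 breaks, and the two nitrogen atoms leave as dinitrogen. C7-C1 rises to a double bond, C4-C8 rises to a double bond, N2-N3 rises to a triple bond, and C8-C7 drops to a single bond.

B: Then where is the fork?

A: The bonds are the same on both paths, and the paths go by the name of the alkene they give. The two reactants, `CC[C:7]1=[CH:8][CH2:4][N:2]=[N:3][C@H:1]1c1ccccc1` and `CC[C:7]1=[CH:8][CH2:4][N:2]=[N:3][C@@H:1]1c1ccccc1`, are mirror images that differ as drawn at C1 alone, and either enantiomer can take either path. One path runs `CC[C:7]1=[CH:8][CH2:4][N:2]=[N:3][C@H:1]1c1ccccc1>>CC/[C:7]([CH:8]=[CH2:4])=[CH:1]\c1ccccc1.[N:2]#[N:3]` and gives the E-alkene. The other runs `CC[C:7]1=[CH:8][CH2:4][N:2]=[N:3][C@@H:1]1c1ccccc1>>CC/[C:7]([CH:8]=[CH2:4])=[CH:1]/c1ccccc1.[N:2]#[N:3]` and gives the Z-alkene.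

B: What would one expect from the structures alone?

A: The forecaster reasoned that the mirror-image reactants would sit at the same energy. The forecaster thought that the whole difference would lie in the transition states. On the E-alkene path the phenyl group should point outward and could conjugate with the developing double bond. On the Z-alkene path it would have to point inward toward the hydrogens on C4 and C8, and it would twist out of conjugation. The forecaster expected that the E-alkene path would have the lower barrier. The forecaster judged that the gap could be given as a single figure. The level is ωB97M-V/def2-TZVP//B3LYP-D3(BJ)/def2-SVP in the gas phase and the energies are given in electronic energy, unless something else is named; a barrier is counted from the reactant at its lowest located minimum. The blind forecast that the E-alkene path would have the lower barrier holds: the barrier in electronic energy above the reactant at its lowest located minimum at ωB97M-V/def2-TZVP//B3LYP-D3(BJ)/def2-SVP in the gas phase on the E-alkene path, 12.1 kcal/mol, is lower than that on the Z-alkene path, 14.8 kcal/mol. On the size of the gap, the blind forecast of 3.0 kcal/mol for the gap by which the E-alkene path would lie below the other, both barriers taken in electronic energy above the reactant at its lowest located minimum at ωB97M-V/def2-TZVP//B3LYP-D3(BJ)/def2-SVP in the gas phase, came out 0.3 kcal/mol too large, which counts as a hit.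

B: Give me the gap itself.

A: In the calculation, the barrier in electronic energy above the reactant at its lowest located minimum at ωB97M-V/def2-TZVP//B3LYP-D3(BJ)/def2-SVP in the gas phase of the E-alkene path lies 2.7 kcal/mol below that of the Z-alkene path. The E-alkene path is favoured over the Z-alkene path, of the paths computed.

B: And at the level of the geometries?

A: There, the barrier in electronic energy above the reactant at its lowest located minimum at B3LYP-D3(BJ)/def2-SVP in the gas phase on the Z-alkene path, 10.3 kcal/mol, is higher than that on the E-alkene path, 9.2 kcal/mol.

B: How do the two paths end?

A: For the products and dinitrogen, the reaction energy in electronic energy between the separate, relaxed molecules of the two sides at ωB97M-V/def2-TZVP//B3LYP-D3(BJ)/def2-SVP in the gas phase on the Z-alkene path, -36.0 kcal/mol, and that on the E-alkene path, -36.5 kcal/mol, are about the same.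

B: Now the transition states. What do the two structures share?

A: The bond orders are of Wiberg's kind, in the IAO basis and the charges are IAO charges, at B3LYP-D3(BJ)/def2-SVP. The optimised structures have C4-N2 at 1.75 Å and C1-N3 at 1.91 Å at the E-alkene transition state and C4-N2 at 1.74 Å and C1-N3 at 1.98 Å at the Z-alkene transition state. The transition state is early in both paths. The two paths are about the same in the C4-N2 distance, the charge on C4, the charge on C1, the charge on N3 and the charge on N2, all at the transition state.

B: And in what do they differ?

A: The bond to look at is the one at the phenyl-bearing carbon: C1-N3 at the Z-alkene transition state, 1.98 Å, is longer than that bond at the E-alkene transition state, 1.91 Å.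

B: Does that distance go with the barrier in this pair?

A: In this pair the lower barrier in electronic energy above the reactant at its lowest located minimum at ωB97M-V/def2-TZVP//B3LYP-D3(BJ)/def2-SVP in the gas phase goes with the shorter C1-N3 distance at the transition state.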